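Question: how does the five-membered cyclic imine `C[CH:3]1[N:6]=[CH:9][CH:7](N)[CH2:4]1` fall apart into `N[CH:7]=[CH2:4]` and `C[CH:3]=[N+:6]=[CH-:9]`, where on the path does the transition state lie, and how high is the barrier?

Start with the groups on the reacting atoms. The ring holds five atoms: C3, N6, C9, C7 and C4. C3 bears a methyl group and is singly bonded to N6. N6 is doubly bonded to C9, which carries one hydrogen. C7 bears an amino group and sits between C9 and the methylene carbon C4, and C4 closes the ring back to C3. Two ring bonds are cut: C7-C9 breaks and C3-C4 breaks. What remains between them must make up for it: C7-C4 rises to a double bond in the two-carbon fragment that keeps the amino group, and C3-N6 rises to a double bond in the three-atom fragment, drawn with a positive formal charge on N6 and a negative one on C9. All five ring atoms take part, so the transition state is itself a ring of five atoms.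

What would one expect from the structures alone? The forecaster reasoned that two sigma bonds are traded for weaker pi bonds and that a charge-separated fragment is created, so the step should be strongly uphill. On that reasoning it expected a costly climb, and it expected a late transition state with both ring bonds already stretched. The forecaster argued that positive charge growing at C7 would be steadied by the lone pair of the amino group, while the density left at C9 would spread over N6 and C3. Cutting C3-C4 first should leave charge on a methyl-bearing carbon and a plain methylene, which the forecaster judged the poorer choice. It therefore expected C7-C9 to change before C3-C4. The forecaster thought that the same amino support would spare the molecule a discrete intermediate (a mistaken premise, since steadying the charge would if anything make one more likely), so that the path should run in one continuous stage.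

Now follow the path. Two conventions come before any number: what follows is electronic energy at B3LYP-D3(BJ)/def2-SVP in the gas phase wherever nothing else is named, with each barrier counted from the minimum at the reactant end of the path, and bond orders are Wiberg bond orders in the IAO basis and charges are IAO charges.

Look at the two ring bonds in the middle of the stretch: at 51% of the stretch of the path in which the bonds change the electronic energy at B3LYP-D3(BJ)/def2-SVP in the gas phase is 64.6 kcal/mol above the minimum at the reactant end of the path, with C7-C9 at 2.37 Å (bond order 0.44), C3-C4 at 2.06 Å (0.60). On the sequence: the blind forecast that C7-C9 would change before C3-C4 along the path has the numbers leaning its way: they put C7-C9 ahead, though not by enough on every measure for a firm call. On the course of the path: the forecast that the path would run in one stage holds: along the path the bonds change in one stage.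

Where is the top? By the calculation, the transition state comes at 69% of the stretch of the path in which the bonds change. On its position: the blind forecast that the transition state would be late holds: judged by how far the bond changes have come, the transition state is late. For the height the calculation gives a barrier of 70.3 kcal/mol in electronic energy above the minimum at the reactant end of the path at B3LYP-D3(BJ)/def2-SVP in the gas phase. A second level on the same geometry gives a barrier of 80.4 kcal/mol in electronic energy above the minimum at the reactant end of the path at ωB97M-V/def2-TZVP//B3LYP-D3(BJ)/def2-SVP in the gas phase. On the height: the blind forecast of 44.0 kcal/mol for the barrier in electronic energy above the minimum at the reactant end of the path at B3LYP-D3(BJ)/def2-SVP in the gas phase came out 26.3 kcal/mol too low.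

What is left of the ring at the product end of the stretch? There the two fragments stand apart: at 97% of the stretch of the path in which the bonds change the electronic energy at B3LYP-D3(BJ)/def2-SVP in the gas phase is 64.5 kcal/mol above the minimum at the reactant end of the path, with C7-C9 at 2.81 Å (bond order 0.06), C3-C4 at 2.67 Å (0.06).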